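The forecaster could see the two drawn structures, the list of bonds that change, and the method to be used; it had no energy, no distance and no bond order from the calculation. The reactant `C/[CH:1]=[C:9](\N)[N:3]=[C:8]=O` carries an isocyanate group on N3, and N3 is bonded to C9, which also bears an amino group and is doubly bonded to C1, the carbon that holds the methyl group. In the product `C[CH:1]1[C:8](=O)[N:3]=[C:9]1N` these atoms make up a ring of four: C1, C9, N3 and C8. C1-C8 forms as the one new bond. As drawn, C9-C1 drops to a single bond, C9-N3 rises to a double bond, and N3-C8 drops to a single bond, while the oxygen stays doubly bonded to C8.

The forecaster reasoned that the amino group on C9 would push electron density toward C1. It reasoned that C8 should be open to attack, with the oxygen expected to take up charge. The forecaster thought that this polarity would help the closure somewhat. Against that, the forecaster argued that a small ring with a double bond inside it and a carbonyl group on it should be costly to build. It reasoned that the open conjugated chain would give up its stabilization on closing. The forecaster concluded that the step should run clearly uphill. From an uphill closure the forecaster inferred that the transition state would lie toward the product side, and it expected the new bond to be already fairly short there. The forecaster expected a high barrier on the same grounds.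

The geometry comes next. At the saddle point the reacting atoms form the ring of four, and the calculation gives C1-C8 measuring 2.09 Å at the transition state, to be set beside C1-C8 measuring 1.57 Å at the product end of the path. For what follows, the charges are IAO charges and the bond orders are of Wiberg's kind, in the IAO basis, at B3LYP-D3(BJ)/def2-SVP. The calculation assigns a bond order of 0.40 for C1-C8 at the transition state, and C1-C8 stands at 42% of its change in bond order. Around the ring the calculation finds a bond order of 1.25 for C9-C1, a bond order of 1.21 for C9-N3 and a bond order of 1.43 for N3-C8. The polarity of the two carbon atoms that join can be read from their charges. The calculation gives C1 with a charge of -0.25 e at the reactant end of the path and C8 with a charge of 0.51 e. At the saddle point it gives C1 with a charge of -0.31 e at the transition state and C8 with a charge of 0.48 e. As for the course of the closure, the path has a single stage.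

The question of height remains. On conventions, energies are given in electronic energy at ωB97M-V/def2-TZVP//B3LYP-D3(BJ)/def2-SVP in the gas phase, unless something else is named, and a barrier is counted from the minimum at the reactant end of the path. The calculation gives a barrier of 25.5 kcal/mol in electronic energy above the minimum at the reactant end of the path at ωB97M-V/def2-TZVP//B3LYP-D3(BJ)/def2-SVP in the gas phase. For the balance between open chain and ring it gives a reaction energy of 1.0 kcal/mol in electronic energy between the minima at the two ends of the path at ωB97M-V/def2-TZVP//B3LYP-D3(BJ)/def2-SVP in the gas phase.

The guesses can now be taken one by one. On the distance, the blind forecast of 2.05 Å for C1-C8 at the transition state came out 0.04 Å too short, which counts as a hit. On the place of the saddle point along the path, the blind forecast that the transition state would be late does not hold: the saddle point is central. On the height, the blind forecast of 35.0 kcal/mol for the barrier in electronic energy above the minimum at the reactant end of the path at ωB97M-V/def2-TZVP//B3LYP-D3(BJ)/def2-SVP in the gas phase came out 9.5 kcal/mol too high.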